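In the drawn reaction, `C/[CH:7]=[S+:4]/[O-:8].FC(F)[C:6]1=[CH:5]CCCC1>>C[C@@H:7]1[S:4][O:8][C@@:6]2(C(F)F)CCCC[C@@H:5]12`, a methyl group and one hydrogen sit on C7, and a difluoromethyl group sits on C6 of a six-membered ring, next to C5, which bears one hydrogen. Partner A is `C/[CH:7]=[S+:4]/[O-:8]`, which bears S4, C7 and O8, and partner B is `FC(F)[C:6]1=[CH:5]CCCC1`, which bears C5 and C6. S4 stands between C7 and O8, and it is drawn with a positive charge, with a negative charge on O8.

Which bonds have to change? C7-C5 and O8-C6 form, while C7-S4 drops to a single bond and C5-C6 drops to a single bond. The product therefore carries a five-membered ring of C7, S4, O8, C6 and C5, fused to the six-membered ring. The step drawn here, read from left to right, is a 1,3-dipolar cycloaddition of a sulfine (a thiocarbonyl oxide) to an alkene.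

Which new bond should be further along at the transition state? The forecaster reasoned that C7 would be the more nucleophilic end of the dipole. The forecaster reasoned that C5 would be the more accessible position for it. The forecaster expected O8-C6 to lag, since C6 would become a quaternary centre bearing the difluoromethyl group. The forecaster expected C7-C5 to be further along in bond order, and it expected O8-C6 to be the longer forming bond.

How high should the climb be? The forecaster thought the alkene would lack strong activation, and it thought the new quaternary centre would add to the cost. The reactivity of the sulfine should keep that cost in check.

What does the saddle point look like? The charges are IAO charges and the bond orders are of Wiberg's kind, in the IAO basis, at B3LYP-D3(BJ)/def2-SVP. The optimised structure has lengths of 2.16 Å for C7-C5 and 2.23 Å for O8-C6 at the transition state. The bonds finish with a C7-C5 distance of 1.55 Å at the product end of the path and an O8-C6 distance of 1.43 Å. For the carbon-carbon distance, the blind forecast of 2.20 Å for C7-C5 at the transition state is 0.04 Å longer than the calculated value and counts as a hit. The forecast of 2.35 Å for O8-C6 is 0.12 Å longer than the calculated value and counts as a hit.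

How far has each bond come? In the calculation, C7-C5 stands at 42% of its change in bond order, and O8-C6 stands at 28% of its change in bond order. The blind forecast that C7-C5 would be further along than O8-C6 at the transition state has the numbers leaning in its favour: they put C7-C5 ahead, though not by enough on every measure for a firm call. The three remaining bonds of the reacting atoms show a bond order of 1.29 for C7-S4 at the transition state, a bond order of 1.45 for C5-C6 and a bond order of 1.14 for S4-O8. Where does this place the saddle point on the path? The two forming bonds have made 35% of their change in bond order on average, and the transition state is early. Along the path the bonds change in one stage.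

What does it cost to bend each partner into shape? What follows is electronic energy at ωB97M-V/def2-TZVP on geometries from B3LYP-D3(BJ)/def2-SVP in the gas phase wherever nothing else is named, with each barrier counted from the complex of the two partners. The electronic distortion energy of partner A at B3LYP-D3(BJ)/def2-SVP in the gas phase, 15.0 kcal/mol, is larger than that of partner B, 12.5 kcal/mol. Against that bending stands an electronic interaction energy of -20.5 kcal/mol between the two distorted partners at the transition state at B3LYP-D3(BJ)/def2-SVP in the gas phase.

How high is the climb itself? The calculation arrives at a barrier of 24.2 kcal/mol in electronic energy above the complex of the two partners at ωB97M-V/def2-TZVP//B3LYP-D3(BJ)/def2-SVP in the gas phase. The blind forecast of 21.0 kcal/mol for the barrier in electronic energy above the complex of the two partners at ωB97M-V/def2-TZVP//B3LYP-D3(BJ)/def2-SVP in the gas phase lies 3.2 kcal/mol under the calculated value.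

Where does the step end? Beyond the saddle point comes a reaction energy in electronic energy between the minima at the two ends of the path at ωB97M-V/def2-TZVP//B3LYP-D3(BJ)/def2-SVP in the gas phase that comes to -29.6 kcal/mol.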